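As drawn, the substitution of this case sits at one carbon of the reacting atoms. In `CC[C@@:2]1(c2ccc(Cl)cc2)[CH2:8][C:5](=O)[O:4]1>>CC[C:2](c1ccc(Cl)cc1)=[O:4].O=[C:5]=[CH2:8]`, C2 bears an ethyl group and a para-chlorophenyl group, and C8, next to it, is a methylene carbon carrying two hydrogens. C5 is a carbonyl carbon with its own exocyclic oxygen, and O4 is a ring oxygen with no substituent. The chlorine stands on the aromatic ring, para to the link to C2, and is separated from the reacting atoms by that ring.

The step drawn here, read from left to right, is a [2+2] cycloreversion of a beta-lactone to a ketene and a carbonyl compound.

The reactant `CC[C@@:2]1(c2ccc(Cl)cc2)[CH2:8][C:5](=O)[O:4]1` is a cyclic ester with a four-membered ring. Going round that ring, one passes from C2 to O4, from O4 to C5, from C5 to C8, and from C8 back to C2. C2 has four different substituents and is drawn with a defined configuration. This makes it the one stereocentre of the reactant.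

The account of the step can be read from the bonds of that ring. C8-C2 breaks, severing the link between the methylene carbon and the carbon that bears the ethyl and para-chlorophenyl groups. O4-C5 breaks, severing the link between the ring oxygen and the carbonyl carbon. These are opposite sides of the ring, so the ring divides into two pieces, each holding two of its atoms. C2-O4 rises to a double bond, and this gives the ketone `CC[C:2](=[O:4])c1ccc(Cl)cc1`, in which C2 has three neighbours and the stereocentre is gone. C8-C5 rises to a double bond, and this gives the ketene `[CH2:8]=[C:5]=O`, in which C8 keeps its two hydrogens and C5 keeps its exocyclic oxygen. The ethyl and para-chlorophenyl groups stay on C2 throughout, and none of their bonds stands among those that change. One molecule enters the step as drawn, and two leave it.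

A bond's progress is the share made of its change in Wiberg bond order from end to end of the path; the energies, electronic, in the gas phase, at B3LYP-D3(BJ)/def2-SVP, count from the minimum at the reactant end of the path. This step's barrier is 47.8 kcal/mol and its reaction energy +21.0 kcal/mol. At the saddle point C8-C2 measures 2.43 Å (bond order 0.28) and O4-C5 measures 1.60 Å (bond order 0.62). On the mean the two breaking bonds have come 56% of their way at the saddle point; the 143 steps of its class computed alike show a median of 62%, eight of ten between 55% and 68%: this step lies at the lower edge of that span, within a point of its end. These steps split at their median reaction energy, +25.4 kcal/mol: the less uphill half has its saddle points at a median of 57%, the other half at 65%: in this class the bonds have come less far at the saddle points of the less uphill steps; this step is of the less uphill half. Three classes, computed alike and ordered by their median reaction energies, each with that median and, behind it, the median of how far the bonds have come at its saddle points: a 1,3-dipolar cycloaddition of a nitrile imine to an alkyne, 149 steps: -107.9 kcal/mol, 15%; a 1,3-dipolar cycloaddition of an azimine to an alkene, 45 steps: -26.9 kcal/mol, 39%; this step's class, 143 steps: +25.4 kcal/mol, 62%. On a next step of this step's class allow for 7 points to either side of the class's median: eight of ten or more of its steps lie within that; less far the less uphill that next step is.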